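`FC(F)(F)[C:6]1=[C:7](C(F)(F)F)[C@@:2]2(C3OCCO3)O[C@@H:1]1[CH:3]=[CH:9]2`

Two bonds have to break in this step, C2-C9 and C1-C3, and no new bond between atoms that were apart has to be made. Let us put the whole reaction on the board: `FC(F)(F)[C:6]1=[C:7](C(F)(F)F)[C@@:2]2(C3OCCO3)O[C@@H:1]1[CH:3]=[CH:9]2>>FC(F)(F)[c:6]1[c:7](C(F)(F)F)[c:2](C2OCCO2)o[cH:1]1.[CH:9]#[CH:3]`.

As drawn, from left to right, this step is a retro-Diels-Alder loss of an alkyne from a 7-oxanorbornadiene to a furan.

We read the left side slowly. C1 and C2 are the two bridgehead carbons, and the bridging oxygen joins them. C6 and C7 each bear a trifluoromethyl group, C2 bears the dioxolane ring, and C1 bears one hydrogen. C3 and C9 carry one hydrogen each. Once C2-C9 and C1-C3 are gone, C3 and C9 leave as the alkyne, and the oxygen, C1, C6, C7 and C2 remain as a five-membered ring.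

So we have three things to ask. How much energy does it take to reach the saddle point of this step? How far does that number differ from level to level? And what separates the two sides in energy? The saddle point and the minima on both sides were optimised at B3LYP-D3(BJ)/def2-SVP, and every other level we write down is a single point on those geometries.

For the numbers that now come, the level is B3LYP-D3(BJ)/def2-SVP in the gas phase and the energies are given in electronic energy, unless something else is named; a barrier is counted from the reactant at its lowest located minimum. The step carries a barrier of 37.1 kcal/mol in electronic energy above the reactant at its lowest located minimum at B3LYP-D3(BJ)/def2-SVP in the gas phase. We take the other levels one functional after another, and one basis set after another. Next on the board we write a barrier of 37.1 kcal/mol in electronic energy above the reactant at its lowest located minimum at B3LYP/def2-SVP//B3LYP-D3(BJ)/def2-SVP in the gas phase. Then comes a barrier of 38.5 kcal/mol in electronic energy above the reactant at its lowest located minimum at B3LYP/6-31G(d)//B3LYP-D3(BJ)/def2-SVP in the gas phase. The next functional on our list brings a barrier of 40.8 kcal/mol in electronic energy above the reactant at its lowest located minimum at M06-2X/6-31G(d)//B3LYP-D3(BJ)/def2-SVP in the gas phase. Below it we write a barrier of 44.0 kcal/mol in electronic energy above the reactant at its lowest located minimum at ωB97X-D/def2-SVP//B3LYP-D3(BJ)/def2-SVP in the gas phase. The final entry in this column is a barrier of 41.9 kcal/mol in electronic energy above the reactant at its lowest located minimum at ωB97M-V/def2-TZVP//B3LYP-D3(BJ)/def2-SVP in the gas phase.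

Now the two sides themselves, the furan and the alkyne against the bicyclic reactant, in the same order of levels. We start from a 16.2 kcal/mol reaction energy in electronic energy between the separate, relaxed molecules of the two sides at B3LYP-D3(BJ)/def2-SVP in the gas phase. Beside it stand a 9.3 kcal/mol reaction energy in electronic energy between the separate, relaxed molecules of the two sides at B3LYP/def2-SVP//B3LYP-D3(BJ)/def2-SVP in the gas phase and an 11.5 kcal/mol reaction energy in electronic energy between the separate, relaxed molecules of the two sides at B3LYP/6-31G(d)//B3LYP-D3(BJ)/def2-SVP in the gas phase. The second column then carries an 18.3 kcal/mol reaction energy in electronic energy between the separate, relaxed molecules of the two sides at M06-2X/6-31G(d)//B3LYP-D3(BJ)/def2-SVP in the gas phase and a 21.0 kcal/mol reaction energy in electronic energy between the separate, relaxed molecules of the two sides at ωB97X-D/def2-SVP//B3LYP-D3(BJ)/def2-SVP in the gas phase. Its final entry is a 17.6 kcal/mol reaction energy in electronic energy between the separate, relaxed molecules of the two sides at ωB97M-V/def2-TZVP//B3LYP-D3(BJ)/def2-SVP in the gas phase.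

What is the gap between each barrier and the one at the level of the geometry? We go down the first column again. For the first entry, in electronic energy in the gas phase, the change from B3LYP-D3(BJ)/def2-SVP to B3LYP/def2-SVP//B3LYP-D3(BJ)/def2-SVP moves the barrier, counted from the reactant at its lowest located minimum, by 0.0 kcal/mol, which counts as about the same. For the next one, in electronic energy in the gas phase, the change from B3LYP-D3(BJ)/def2-SVP to B3LYP/6-31G(d)//B3LYP-D3(BJ)/def2-SVP raises the barrier, counted from the reactant at its lowest located minimum, by 1.4 kcal/mol. We turn to the next functional on the list, where in electronic energy in the gas phase, the change from B3LYP-D3(BJ)/def2-SVP to M06-2X/6-31G(d)//B3LYP-D3(BJ)/def2-SVP raises the barrier, counted from the reactant at its lowest located minimum, by 3.7 kcal/mol. One line down, in electronic energy in the gas phase, the change from B3LYP-D3(BJ)/def2-SVP to ωB97X-D/def2-SVP//B3LYP-D3(BJ)/def2-SVP raises the barrier, counted from the reactant at its lowest located minimum, by 6.9 kcal/mol. And for the final entry, in electronic energy in the gas phase, the change from B3LYP-D3(BJ)/def2-SVP to ωB97M-V/def2-TZVP//B3LYP-D3(BJ)/def2-SVP raises the barrier, counted from the reactant at its lowest located minimum, by 4.8 kcal/mol.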